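From `c1(N(c2[c:7]([O-:6])cccc2)C(=O)C)cn(c2ccccc21)C(=O)C.C[CH2:1][Br:3]>>O=C(C)N(c1cccc[c:7]1[O:6][CH2:1]C)c1c2ccccc2n(C(C)=O)c1.[Br-:3]` the forecaster pictured an attack of O6 on C1 from the rear, with bromide leaving on the opposite side. The step is a substitution of halide by an aryloxide. In the substrate O6 carries the formal negative charge and is bonded to the ring carbon C7; the ring carbon next to C7 bears a nitrogen with an acetyl group and an indole ring, which has an acetyl group of its own. In the bromoethane C1 is a methylene carbon bonded to Br3 and to a methyl group. The bond O6-C1 forms and the bond C1-Br3 breaks.

The forecaster judged the aryloxide oxygen a soft nucleophile because its charge should spread into the ring. It reasoned that the acetyl and indole groups on the neighbouring nitrogen would withdraw some charge and lower the nucleophilicity a little further. It thought that one side of O6 would stay open, so attack should meet no serious obstacle. The methyl group on C1 was thought to add a small penalty. The forecaster reasoned that weak contacts between the partners would be partly given up at the saddle point, and that the partners should stiffen there. The forecaster inferred its barrier from these points. The forecaster expected bromide to be a very stable anion, so the transition state should stand somewhat early. It expected C1-Br3 to stretch from its normal length, while O6-C1 should remain long compared with its length in the product.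

Both energies and geometries were obtained with OrbMol v2, which is a neural network potential. In what follows, gas-phase free energy (low modes treated after Grimme, 298 K, 1 atm) is meant, counted from the complex of the two partners, unless said otherwise. The step has a barrier that comes to 16.9 kcal/mol. The blind forecast of 17.0 kcal/mol for the barrier lay 0.1 kcal/mol too high. One starting conformer underlies the barrier.

The computed saddle point has O6-C1-Br3 at 165° in the transition structure. Bond orders (Wiberg) and charges are those of GFN2-xTB. Between O6 and C1 the structure shows an O6-C1 bond order of 0.30 at the saddle, and the bond to bromine shows a C1-Br3 bond order of 0.52. On the aryloxide side the computation yields a C7-O6 bond order of 1.31. The substrate has given up charge at the saddle point, and the bromoethane has taken up charge at the saddle point.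

The lengths come next, beginning with the bond to bromine. The reactant has C1-Br3 at 1.97 Å at the path's reactant end, and the saddle point has C1-Br3 at 2.45 Å in the transition state. The guess of 2.35 Å for C1-Br3 came out 0.10 Å too short. For the new bond, the product has O6-C1 of length 1.43 Å at the path's product end, and the saddle point has O6-C1 of length 2.07 Å at the saddle. The forecast of 2.03 Å for O6-C1 came out 0.04 Å too short. The potential was fitted to ωB97M-V with def2-TZVPD.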